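What could the forecaster see? The structures, the bonds that change, the level and the medium. What could it not see? Any number of the calculation. I start from the same place, with the drawing.

Here is the step: `c1ccc([C:9]([CH:5]=[C:8]=[O:6])=[O:1])cc1.CC(C)[CH:4]=[O:3]>>CC(C)[C@@H:4]1[O:1][C:9](c2ccccc2)=[CH:5][C:8](=[O:6])[O:3]1`. The step drawn here, read from left to right, is a [4+2] cycloaddition of an alpha-oxoketene with a carbonyl compound to a 1,3-dioxin-4-one. Partner A is `[O:6]=[C:8]=[CH:5][C:9](=[O:1])c1ccccc1`, which bears O1, C5, O6, C8 and C9, and partner B is `CC(C)[CH:4]=[O:3]`, which bears O3 and C4.

I read the drawing atom by atom. Partner A has a phenyl ring on C9. C9 carries O1 and is joined to C5. C5 is joined to C8, and C8 carries O6. Partner B has an isopropyl group on C4, and C4 carries O3. The drawn product has a six-membered ring. Two bonds form: O1-C4 and C8-O3. O1-C9 drops to a single bond. C5-C8 drops to a single bond. C4-O3 drops to a single bond. C9-C5 rises to a double bond. That is the bookkeeping, and I commit to it. The drawing leaves two questions open. How long are the new bonds at the saddle point? How high is the climb?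

Now the forecaster's reasoning. The forecaster judged C8 the most electrophilic site in either partner. It reasoned that O3 would attack C8 through a lone pair. It expected C8-O3 to be the shorter new bond at the transition state. It thought O1 a much weaker nucleophile. It reasoned that C4 would turn electrophilic enough only once charge had flowed toward partner A. It concluded that O1-C4 would lag and stay long. The forecaster reasoned that the step would be strongly exothermic and that both forming bonds would still be long. It concluded that the transition state would be early. It guessed a figure for the barrier above the complex of the two partners.

Now I turn to the calculation, and I take the geometry before anything else. I begin with C8-O3. The optimised saddle point has C8-O3 measuring 2.14 Å at the transition state. The forecast of 1.80 Å for C8-O3 was 0.34 Å too short. Then the other new bond. The same structure has O1-C4 measuring 2.31 Å. The forecast of 2.30 Å for O1-C4 was 0.01 Å too short, which counts as a hit. I want the closed ring for scale. It has C8-O3 measuring 1.38 Å at the product end of the path and O1-C4 measuring 1.43 Å.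

How far have the bonds come? Bond orders are Wiberg bond orders in the IAO basis and charges are IAO charges, at B3LYP-D3(BJ)/def2-SVP. The saddle point carries an O1-C4 bond order of 0.11 at the transition state and a C8-O3 bond order of 0.18. Along the chain of partner A stand a C9-C5 bond order of 1.16, an O1-C9 bond order of 1.64 and a C5-C8 bond order of 1.50. Partner B shows a C4-O3 bond order of 1.75. The two forming bonds have made 14% of their change in bond order on average. The blind forecast that the transition state would be early holds: the transition state is early.

Which orbital pair lies closer? The gap from the HOMO of partner B to the LUMO of partner A at B3LYP-D3(BJ)/def2-SVP, 5.0 eV, is smaller than the gap from the HOMO of partner A to the LUMO of partner B at B3LYP-D3(BJ)/def2-SVP, 6.4 eV.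

Now the energies. Unless something else is named, an energy here is an electronic energy at ωB97M-V/def2-TZVP on geometries from B3LYP-D3(BJ)/def2-SVP in the gas phase, and a barrier is counted from the complex of the two partners. I take the whole step to begin with. The path from end to end comes out with a reaction energy of -28.2 kcal/mol in electronic energy between the minima at the two ends of the path at ωB97M-V/def2-TZVP//B3LYP-D3(BJ)/def2-SVP in the gas phase. Next I look at the cost paid by each partner at the saddle point. Partner A carries an electronic distortion energy of partner A of 10.5 kcal/mol at B3LYP-D3(BJ)/def2-SVP in the gas phase. Partner B carries an electronic distortion energy of partner B of 2.6 kcal/mol at B3LYP-D3(BJ)/def2-SVP in the gas phase. Against these stands an electronic interaction energy of -15.5 kcal/mol between the two distorted partners at the transition state at B3LYP-D3(BJ)/def2-SVP in the gas phase.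

That leaves the climb itself. On the geometries optimised at B3LYP-D3(BJ)/def2-SVP, the saddle point's and those of the minima on both sides, the barrier in electronic energy above the complex of the two partners in the gas phase comes to 4.4 kcal/mol at B3LYP-D3(BJ)/def2-SVP, 5.5 kcal/mol at B3LYP/6-31G(d), 4.7 kcal/mol at B3LYP-D3(BJ)/6-31G(d), 8.5 kcal/mol at M06-2X/6-311+G(d,p) and 7.6 kcal/mol at ωB97M-V/def2-TZVP. The blind forecast of 12.0 kcal/mol for the barrier in electronic energy above the complex of the two partners at ωB97M-V/def2-TZVP//B3LYP-D3(BJ)/def2-SVP in the gas phase was 4.4 kcal/mol too high.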